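In the diene `[CH2:5]=[CH:1]/[CH:4]=[CH:3]/C(C)=O` an acetyl group sits on C3, while the other reacting end, C5, is a plain methylene carbon. In the partner `C[N:2]=[O:8]` a methyl group sits on N2, and O8 carries nothing. The product `CC(=O)[C@H:3]1[CH:4]=[CH:1][CH2:5][N:2](C)[O:8]1` holds a six-membered ring in which N2 and O8 stand side by side.

Which bonds must change? C5-N2 forms and C3-O8 forms. C5-C1 drops to a single bond, C4-C3 drops to a single bond, and C1-C4 rises to a double bond. N2-O8 drops to a single bond. The reacting atoms form a ring of six atoms at the saddle point, endo, with the diene s-cis.

How high should the climb be? The forecaster reasoned that the nitroso partner is strongly electrophilic and has a weak pi bond, so that such additions should be fast. It reasoned that the acetyl group pulls electron density out of the diene, so the barrier should stand somewhat above that of a plain diene. For the reaction energy, the forecaster argued that two strong sigma bonds replace two pi bonds. The forecaster thought that saturating C3 would cost the acetyl group its conjugation with the alkene, which should offset part of the gain.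

A convention comes before any energy: what follows is electronic energy at ωB97M-V/def2-TZVP on geometries from B3LYP-D3(BJ)/def2-SVP in the gas phase wherever nothing else is named, with each barrier counted from the separated molecules. For the saddle point the calculation gives a barrier in electronic energy above the separated molecules at ωB97M-V/def2-TZVP//B3LYP-D3(BJ)/def2-SVP in the gas phase that comes to 11.8 kcal/mol. The blind forecast of 16.0 kcal/mol for the barrier in electronic energy above the separated molecules at ωB97M-V/def2-TZVP//B3LYP-D3(BJ)/def2-SVP in the gas phase came out 4.2 kcal/mol too high.

What does the ring closure release? The two sides are separated by a -34.2 kcal/mol reaction energy in electronic energy between the separate, relaxed molecules of the two sides at ωB97M-V/def2-TZVP//B3LYP-D3(BJ)/def2-SVP in the gas phase. On this quantity, the blind forecast of -24.0 kcal/mol for the reaction energy in electronic energy between the separate, relaxed molecules of the two sides at ωB97M-V/def2-TZVP//B3LYP-D3(BJ)/def2-SVP in the gas phase came out 10.2 kcal/mol too high.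

From where else can the climb be counted? The two partners form a complex on the way to the saddle point, and from it there is a barrier in electronic energy above the complex of the two partners at ωB97M-V/def2-TZVP//B3LYP-D3(BJ)/def2-SVP in the gas phase that comes to 14.2 kcal/mol.

What do other levels make of the same geometries? Side by side, keeping the structures of the saddle point and of the minima on both sides as B3LYP-D3(BJ)/def2-SVP gave them, the barrier in electronic energy above the separated molecules in the gas phase is 2.4 kcal/mol at B3LYP-D3(BJ)/def2-SVP, 7.5 kcal/mol at M06-2X/6-31G(d), 7.7 kcal/mol at ωB97X-D/def2-SVP and 11.8 kcal/mol at ωB97M-V/def2-TZVP.

What does a surrounding medium do? For the polar one, going from the gas phase to a conductor-like polarizable continuum model of acetonitrile at B3LYP-D3(BJ)/def2-SVP, in electronic energy, raises the barrier, counted from the separated molecules, by 1.5 kcal/mol. In the second description of that solvent, going from the gas phase to the SMD (solvation model based on density) continuum model of acetonitrile at B3LYP-D3(BJ)/def2-SVP, in electronic energy, moves the barrier, counted from the separated molecules, by 0.8 kcal/mol, which counts as about the same. For the other solvent, going from the gas phase to the SMD (solvation model based on density) continuum model of toluene at B3LYP-D3(BJ)/def2-SVP, in electronic energy, moves the barrier, counted from the separated molecules, by 0.4 kcal/mol, which counts as about the same.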